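The forecaster could see the drawn structures, the list of bonds that change and the method that was going to be applied; it could see no energy, no distance and no frequency. The starting material is the epoxide `CC(C)[C@H:2]1[O:9][C@H:5]1[CH3:7]`, a three-membered ring made of C2, O9 and C5. C2 carries the isopropyl group and C5 carries the methyl carbon C7. In the product `[CH-:5]=[O+:9][C@@H:2]([CH3:7])C(C)C` the ring is gone. C2-C5 breaks, C5-C7 breaks, and C2-C7 forms, so the methyl group moves from one ring carbon to the other. C5 stays attached to O9 alone among the heavy atoms and is drawn with a formal negative charge next to a positively charged oxygen. The three reacting carbons C2, C5 and C7 make up a ring of three atoms at the transition state.

From these drawings the forecaster reasoned that a charge-separated product should lie high above the neutral epoxide. It reasoned that the transition state should therefore come late and look like the product. The forecaster argued that two carbon-carbon bonds are given up for one new bond, and it thought that no group in the molecule would pay for that. The barrier was expected to be very high on that account. For the geometry, the forecaster pictured both breaking bonds as long at the saddle point. The ring bond was expected to be stretched beyond a bonding distance, and the bond to the migrating methyl group was expected to be stretched somewhat less.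

Now the geometry from the calculation. The ring bond starts as C2-C5 at 1.47 Å at the reactant end of the path, and the methyl bond as C5-C7 at 1.51 Å. The saddle point shows lengths of 1.85 Å for C2-C7 and 1.87 Å for C2-C5 and 1.89 Å for C5-C7 at the transition state. It carries a single imaginary frequency of 630i cm-1. How far have the bonds changed there? A word on definitions: bond orders are Wiberg bond orders in the IAO basis and charges are IAO charges, at B3LYP-D3(BJ)/def2-SVP. On that scale, the three forming and breaking bonds have made 57% of their change in bond order on average at the transition state, and the calculation gives a synchronicity of 0.94 at the transition state. As for the course of the rearrangement, the path has a single stage.

What does the climb cost? The convention for the energies: the level is ωB97M-V/def2-TZVP//B3LYP-D3(BJ)/def2-SVP in the gas phase and the energies are given in electronic energy, unless something else is named; a barrier is counted from the minimum at the reactant end of the path. The calculation gives a 103.3 kcal/mol barrier in electronic energy above the minimum at the reactant end of the path at ωB97M-V/def2-TZVP//B3LYP-D3(BJ)/def2-SVP in the gas phase. The product end comes with a reaction energy of 46.7 kcal/mol in electronic energy between the minima at the two ends of the path at ωB97M-V/def2-TZVP//B3LYP-D3(BJ)/def2-SVP in the gas phase.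

That leaves the four items to be checked one by one. On the ring bond: the blind forecast of 2.15 Å for C2-C5 at the transition state came out 0.28 Å too long. On the bond to the migrating methyl group: the forecast of 2.05 Å for C5-C7 came out 0.16 Å too long. On the place of the saddle point along the path: the blind forecast that the transition state would be late does not hold: the transition state is central. On the height of the climb: the blind forecast of 68.0 kcal/mol for the barrier in electronic energy above the minimum at the reactant end of the path at ωB97M-V/def2-TZVP//B3LYP-D3(BJ)/def2-SVP in the gas phase came out 35.3 kcal/mol too low.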